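Which ways can propene add to this nitrone, and how high is the barrier of each way?

Start with what the drawing gives you. In `CC/[CH:6]=[N+:7](/C)[O-:2]` C6 carries an ethyl group and a hydrogen. Next to it N7 carries a methyl group and a formal positive charge, and O2 on N7 has a formal negative charge. In `C[CH:9]=[CH2:4]` C9 carries a methyl group, and C4 is a methylene end.

Two pairings of ends are open. In `CC/[CH:6]=[N+:7](/C)[O-:2].C[CH:9]=[CH2:4]>>CC[C@@H:6]1[N:7](C)[O:2][C@H:9](C)[CH2:4]1` C6-C4 and O2-C9 form; this is the exo substituted carbon at oxygen path, and its product is `CC[C@H]1C[C@@H](C)ON1C`. In `CC/[CH:6]=[N+:7](/C)[O-:2].C[CH:9]=[CH2:4]>>CC[C@@H:6]1[N:7](C)[O:2][CH2:4][C@@H:9]1C` C6-C9 and O2-C4 form; this is the exo substituted carbon at carbon path, with the product `CC[C@H:6]1[C@@H:9](C)[CH2:4][O:2][N:7]1C`. Each pairing also comes in an endo form: the endo substituted carbon at oxygen path makes C6-C4 and O2-C9 and gives `CC[C@H:6]1[CH2:4][C@H:9](C)[O:2][N:7]1C`, and the endo substituted carbon at carbon path makes C6-C9 and O2-C4 and gives `CC[C@H:6]1[C@H:9](C)[CH2:4][O:2][N:7]1C`. On every path C6-N7 and C4-C9 each drop to a single bond, and the reacting atoms form a ring of five atoms at the transition state.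

The forecaster reasoned that C6 would carry the larger orbital lobe of the dipole and that C4 would carry the larger lobe of the alkene. It thought that pairing these two atoms would give the stronger orbital match. The forecaster argued that C9 should stay away from C6 because C6 already bore an ethyl group. It reasoned that oxygen was small and would tolerate a substituted partner. The forecaster expected that both paths with the substituted carbon at oxygen would have barriers below both paths with it at carbon. The forecaster judged that exo would lie below endo in each pair because the methyl on N7 would stand where an endo methyl had to go.

Unless something else is named, barriers are counted from the separated molecules and given in electronic energy, in the gas phase, at ωB97M-V/def2-TZVP//B3LYP-D3(BJ)/def2-SVP. Concerning the ordering of the paths, the blind forecast that the barriers would rise in the order the exo substituted carbon at oxygen path, the endo substituted carbon at oxygen path, the exo substituted carbon at carbon path and the endo substituted carbon at carbon path holds as far as the calculation tells them apart: in rising order of the barrier in electronic energy above the separated molecules at ωB97M-V/def2-TZVP//B3LYP-D3(BJ)/def2-SVP in the gas phase: the exo substituted carbon at oxygen path, 13.5 kcal/mol; the endo substituted carbon at oxygen path, 15.3 kcal/mol; the endo substituted carbon at carbon path, 17.1 kcal/mol, and the exo substituted carbon at carbon path, 18.0 kcal/mol, about the same.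

Next come the bonds at the saddle point. The bond orders are of Wiberg's kind, in the IAO basis, at B3LYP-D3(BJ)/def2-SVP. In the pairing at oxygen, C6-C4 has made 41% of its change in bond order at the transition state of the exo substituted carbon at oxygen path, and O2-C9 has made 34% of its change in bond order. For the endo form, the two forming bonds have made 38% of their change in bond order on average at the transition state of the endo substituted carbon at oxygen path. That saddle point has a synchronicity of 0.92 at the transition state of the endo substituted carbon at oxygen path, beside a synchronicity of 0.91 at the transition state of the exo substituted carbon at oxygen path. At the carbon pairing, C6-C9 and O2-C4 are about equally far along at the transition state of the exo substituted carbon at carbon path, and that structure has a synchronicity of 0.96 at the transition state of the exo substituted carbon at carbon path. On its endo partner, the two forming bonds have made 40% of their change in bond order on average at the transition state of the endo substituted carbon at carbon path, and the structure has a synchronicity of 0.93 at the transition state of the endo substituted carbon at carbon path. The transition state is early in all four paths.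

Now set the two oxygen paths side by side. The barrier in electronic energy above the separated molecules at ωB97M-V/def2-TZVP//B3LYP-D3(BJ)/def2-SVP in the gas phase of the exo substituted carbon at oxygen path lies 1.8 kcal/mol below that of the endo substituted carbon at oxygen path. The exo substituted carbon at oxygen path is favoured over the endo substituted carbon at oxygen path, of the paths computed. Over all four paths the calculation spans a range of 4.5 kcal/mol between the lowest and the highest value of the barrier in electronic energy above the separated molecules at ωB97M-V/def2-TZVP//B3LYP-D3(BJ)/def2-SVP in the gas phase in the series.

Last come the products. In rising order of the reaction energy in electronic energy between the separate, relaxed molecules of the two sides at ωB97M-V/def2-TZVP//B3LYP-D3(BJ)/def2-SVP in the gas phase: the endo substituted carbon at oxygen path, -34.7 kcal/mol, and the exo substituted carbon at oxygen path, -34.0 kcal/mol, about the same; the endo substituted carbon at carbon path, -30.7 kcal/mol, and the exo substituted carbon at carbon path, -29.8 kcal/mol, about the same. Does the reaction energy go along with the barrier here? Among the four paths, in every pair that differs in both, the lower barrier in electronic energy above the separated molecules at ωB97M-V/def2-TZVP//B3LYP-D3(BJ)/def2-SVP in the gas phase goes with the lower reaction energy between the separate, relaxed molecules of the two sides; in one further pair the barrier differs though the reaction energy does not.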